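`[N-:5]=[N+:4]=[O:6].CC(C)(C)O/[CH:8]=[CH:1]/C>>CC(C)(C)O[C@@H:8]1[O:6][N:4]=[N:5][C@H:1]1C`

`[N-:5]=[N+:4]=[O:6].C/[CH:1]=[CH:8]/CC#N>>C[C@H:1]1[N:5]=[N:4][O:6][C@@H:8]1CC#N`

As drawn, from left to right, either reaction is a 1,3-dipolar cycloaddition of nitrous oxide to an alkene.

In the tert-butoxy member and the cyanomethyl member alike, nitrous oxide is a chain of three atoms, N5, N4 and O6, with N4 at its centre, drawn with a positive charge on N4 and a negative charge on N5. The alkene partner is built alike up to one position: C1 and C8 are joined by a double bond, C1 carries a methyl group, and C8 carries the group that differs. In both members two bonds form: O6-C8 joins the oxygen end of nitrous oxide to C8, and N5-C1 joins its nitrogen end to C1. No bond breaks as drawn. C8-C1 drops to a single bond, and O6-N4 drops to a single bond. The changed group stands directly on C8, an atom of the new O6-C8 bond. In the tert-butoxy member it is a tert-butoxy group, attached to C8 through its oxygen atom; in the cyanomethyl member it is a cyanomethyl group, attached to C8 through its methylene carbon and ending in the cyano group. Each product is a neutral ring of five atoms, C8, O6, N4, N5 and C1, with a double bond between N4 and N5, the methyl group on C1 and the changed group on C8.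

For either member a barrier is the height above the separated molecules; at 1.0 kcal/mol or less a gap counts as too close to call; one set of geometries, from the gas phase, serves both media; electronic energy and the level B3LYP-D3(BJ)/def2-SVP apply to every barrier here. The tert-butoxy member's barrier stands at 18.8 kcal/mol and the cyanomethyl member's at 24.8 kcal/mol in the gas phase; the gap is 6.0 kcal/mol, and the lower barrier is the tert-butoxy member's. In a conductor-like polarizable continuum model of toluene the calculation gives 18.7 kcal/mol for the tert-butoxy member and 24.8 kcal/mol for the cyanomethyl member: the tert-butoxy member has the lower barrier, by 6.1 kcal/mol. The change from the gas phase to the conductor-like model of toluene moves the tert-butoxy member's barrier by -0.1 kcal/mol and the cyanomethyl member's by 0.0 kcal/mol; the cyanomethyl member's barrier less the tert-butoxy member's makes a gap of +6.0 kcal/mol before the change and of +6.1 kcal/mol after, a move of 0.1 kcal/mol. With 214 pairs of 201 reactions of this class counted, by size, the median move is 0.2 kcal/mol for a barrier and 0.2 kcal/mol for a gap, and eight gaps of ten move by 0.5 kcal/mol or less; the order that is called in the gas phase, in 120 pairs, stands in the conductor-like model of toluene in 114, is turned round in none and is too close to call in 6; the count takes in this pair too. Turning to a further pair of the class, take the gap in the gas phase as the estimate of the gap in the conductor-like model of toluene, usually to within 0.5 kcal/mol; a barrier's own median move, 0.2 kcal/mol, does not exceed a gap's 0.2 kcal/mol; the 0.5 kcal/mol comes from the spread of the gaps' moves and says nothing of the error of the continuum model. The gap of this pair moves by 0.1 kcal/mol, which lies within the 0.5 kcal/mol that covers eight cases of ten; the tert-butoxy member has the lower barrier in the gas phase and in the conductor-like model of toluene alike: the order holds.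

How often such an estimate holds was counted on some computed cases of the class; for further cases it may hold less often.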